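`Cl[C:1]#[N+:2][O-:8].N#CC[N:7]=[CH2:6]`

Bonds to make: C1-N7 and O8-C6, labels as in `Cl[C:1]#[N+:2][O-:8].N#CC[N:7]=[CH2:6]>>N#CC[N:7]1[C:1](Cl)=[N:2][O:8][CH2:6]1`. The step drawn here, read from left to right, is a 1,3-dipolar cycloaddition of a nitrile oxide to an imine.

On the left stand two separate molecules. `[O-:8][N+:2]#[C:1]Cl` is the nitrile oxide: C1 carries a chlorine atom and a triple bond to N2, N2 bears the formal plus charge and O8 the formal minus charge. `[CH2:6]=[N:7]CC#N` is the imine: N7 is double-bonded to C6, a methylene end, and N7 carries a cyanomethyl group. On the right stands one molecule, `N#CC[N:7]1[CH2:6][O:8][N:2]=[C:1]1Cl`, with a five-membered ring made of C1, N2, O8, C6 and N7. Each new bond joins an end of the nitrile oxide's three-atom unit to an end of the imine's double bond: carbon C1 pairs with nitrogen N7, oxygen O8 with the methylene carbon C6. C1-N2 drops to a double bond, and N7-C6 drops to a single bond. No bond is lost outright. The product as drawn has no formal charges.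

Both reaction energies are differences between the separate, relaxed molecules of the two sides, product side less reactant side; a single level serves throughout, B3LYP-D3(BJ)/def2-SVP in the gas phase, for geometries and harmonic frequencies too; the class is one in which two molecules become one; free energies are for ideal gases at 298.15 K, each species at 1 atm. This step has an electronic reaction energy of -47.6 kcal/mol; in free energy it stands at -29.4 kcal/mol: a correction of +18.2 kcal/mol. +15.6 kcal/mol is the entropy term by itself: two freely moving molecules have become one, which trades translation and rotation for vibration; beside the entropy term stands +2.6 kcal/mol of zero-point energy and thermal enthalpy. Over 22,021 computed steps of every class in which two molecules become one (up to 28 non-hydrogen atoms), around a median of +18.1 kcal/mol, four in five of the corrections lie from +16.1 kcal/mol to +19.7 kcal/mol; where no class is known, add 18.1 kcal/mol to the electronic reaction energy and keep a margin of 2.0 kcal/mol. That count is mostly of cycloadditions, though, and a whole class of any kind can lie outside its margin, often at about 15 kcal/mol. The 74 steps counted for this class have their median correction at +17.5 kcal/mol, and four in five of the corrections lie between +16.3 kcal/mol and +18.8 kcal/mol; the step told here stands inside that range. The finer rule puts the reaction energy in free energy of a further step of the class at its electronic reaction energy plus 17.5 kcal/mol, margin 1.3 kcal/mol (how far that range reaches from its median); the two margins come from how far the corrections scatter; the error of the level itself is in neither. For this step the count of molecules alone leads to -29.5 kcal/mol, the calculation to -29.4 kcal/mol: a gap of 0.1 kcal/mol, inside the count's margin of 2.0 kcal/mol. By the class's median, -47.6 kcal/mol plus 17.5 kcal/mol, the estimate for this step is -30.1 kcal/mol: a gap of 0.7 kcal/mol to the computed -29.4 kcal/mol, inside the class's margin of 1.3 kcal/mol; here the coarser rule comes nearer.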